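The groups on and next to the reacting atoms can be read directly from the reaction as drawn: `Fc1cccc([C:5]#[N+:4][O-:9])c1.C[C:8]#[C:2]C=O>>C[c:8]1[c:5](-c2cccc(F)c2)[n:4][o:9][c:2]1C=O`. As drawn, from left to right, this step is a 1,3-dipolar cycloaddition of a nitrile oxide to an alkyne.

The nitrile oxide presents a chain of three reacting atoms, C5, N4 and O9, with a triple bond between C5 and N4 and a single bond between N4 and O9. N4 bears a formal positive charge and O9 a formal negative charge. C5 carries a benzene ring, and a fluorine stands on that ring meta to the point of attachment. The second molecule is an aldehyde with a carbon-carbon triple bond between C8 and C2. C8 carries a methyl group and C2 carries the formyl group, which leaves neither alkyne carbon with a hydrogen.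

Two bonds form. C5-C8 joins the aryl-bearing carbon of the nitrile oxide to the methyl-bearing alkyne carbon, and O9-C2 joins the oxygen to the formyl-bearing alkyne carbon. At the saddle point, the reacting atoms form a ring of five atoms.

The product is drawn as a neutral five-membered ring, with the atoms in the sequence C5, N4, O9, C2 and C8. C5-N4 and C8-C2, each a triple bond in its reactant, are ring bonds in this product. The aryl group on C5 and the methyl group on C8 stand on neighbouring ring atoms, and the formyl group on C2 stands next to O9.

Every structure stays as optimised in the gas phase; a solvent model changes the energy alone; the barriers told here are electronic energies, all at B3LYP-D3(BJ)/def2-SVP; as its zero a barrier has the separated molecules. This step has a barrier of 11.1 kcal/mol in the gas phase and one of 12.2 kcal/mol in a conductor-like polarizable continuum model of acetonitrile, a shift of +1.1 kcal/mol with the change of medium. With 285 steps of this class counted, the barrier shifts by a median of +2.0 kcal/mol, in eight of ten steps by +1.1 kcal/mol to +2.9 kcal/mol; this step belongs to those counted and lies at the lower edge of that span. As for a further step of this class, its barrier in the gas phase plus 2.0 kcal/mol stands for the one in the conductor-like model of acetonitrile; the margin that goes with the estimate is 0.9 kcal/mol, the farthest that the span runs from its median; what the margin covers is the shift's spread among the counted steps, not a model's error. Taking this step as the case, 11.1 kcal/mol plus 2.0 kcal/mol is 13.1 kcal/mol, and the calculation in the conductor-like model of acetonitrile has 12.2 kcal/mol, so that 0.9 kcal/mol lies between the two, inside the margin; with nothing added the gap would be 1.1 kcal/mol.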